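Question: which bonds change in the step `C[c:6]1[c:9](C)[c:2](C)[nH][c:7]1N>>C[C:6]1=[C:9](C)[C:2]2(C)N[C:7]12N`, and how high is its barrier? Methyl groups stand on C2, C6 and C9, and an amino group stands on C7, so each of the four labelled carbons carries one substituent. C7 therefore has two nitrogen neighbours, the amino nitrogen and the ring nitrogen, whereas C2 has the ring nitrogen and a methyl group. The steps of its class are taken from two public data sets and computed anew: those in which the same pattern of bonds between the same elements forms, breaks and changes in order. The reactant `C[c:2]1[nH][c:7](N)[c:6](C)[c:9]1C` is a pyrrole: a five-membered ring of four carbons and one nitrogen, with a hydrogen on that nitrogen and a substituent on every ring carbon. As drawn, the ring holds two double bonds, one between C6 and C7 and one between C2 and C9, and a single bond joins C6 to C9. The ring nitrogen is bonded to C2 and to C7, so these two carbons stand one atom apart in the ring. In the step, C7-C2 forms across the ring. C7-C6 drops to a single bond. C2-C9 drops to a single bond. C6-C9 rises to a double bond. Both bonds from the ring nitrogen remain, its hydrogen remains on it, and each substituent remains on its carbon, so the reactant and the product are isomers. The product `C[C:9]1=[C:6](C)[C:7]2(N)N[C:2]12C` is bicyclic: a three-membered ring of C2, C7 and the nitrogen shares the new bond with a four-membered ring of C2, C9, C6 and C7. C2 now bears its methyl group, the ring nitrogen, C7 and C9, and C7 bears its amino group, the ring nitrogen, C2 and C6, four single bonds at each. Barriers from the minimum at the reactant end of the path, in electronic energy, in the gas phase, on geometries optimised at B3LYP-D3(BJ)/def2-SVP. From M06-2X/def2-TZVP to ωB97M-V/def2-TZVP this step's barrier goes from 93.2 kcal/mol to 92.3 kcal/mol: by -0.9 kcal/mol. Its class, 60 steps computed alike, has a median of -1.2 kcal/mol for that change, with eight of ten from -1.9 kcal/mol to -0.7 kcal/mol: this step lies inside that span. For a next step of this class computed alike: add the class's median to the barrier at M06-2X/def2-TZVP and allow for 0.7 kcal/mol: in eight of ten or more of these steps the sum lay that near the barrier at ωB97M-V/def2-TZVP. For this step the sum is 92.0 kcal/mol and the barrier at ωB97M-V/def2-TZVP 92.3 kcal/mol: 0.3 kcal/mol apart, within the allowance; without the median added the miss is 0.9 kcal/mol; this step is itself among the 60 steps counted.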